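Bonds to make and break, read off the drawn reaction: `FC(F)[CH2:4][OH:1].C1CC[C:6](=[O:3])C1>>FC(F)[CH:4]=[O:1].C1CC[CH:6]([OH:3])C1`. As drawn, from left to right, this step is an uncatalysed transfer of two hydrogens from an alcohol to a carbonyl group. H4-C6 and H1-O3 are the two bonds that form. H4-C4 and O1-H1 are the two that break. C4-O1 rises to a double bond and C6-O3 drops to a single bond. That makes six changes to keep track of, spread over two molecules.

Left-hand partner: 2,2-difluoroethanol, a two-carbon chain. C4 is its oxygen-bearing carbon: it carries O1, H4, one further hydrogen that is a spectator here, and the neighbouring carbon. That neighbouring carbon carries both fluorines and one hydrogen. O1 is a hydroxyl oxygen with H1 as its only hydrogen. Of the two hydrogens on C4, the one that moves is called H4.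

Right-hand partner: cyclopentanone, a five-membered ring made of carbons alone. C6 is the ring's carbonyl carbon, doubly bonded to O3 and singly bonded to its two ring neighbours, both methylene carbons. O3 carries no hydrogen at this point. Both molecules are neutral, with no formal charges anywhere.

Mapping to keep straight: H4 travels from carbon to carbon, C4 to C6, while H1 travels from oxygen to oxygen, O1 to O3.

Product side: difluoroacetaldehyde, where C4 now bears O1 as a carbonyl oxygen, and cyclopentanol, where C6 bears the former H4 and a hydroxyl group made of O3 and the former H1. The five-membered ring comes through intact.

On geometries from B3LYP-D3(BJ)/def2-SVP throughout: electronic energies in the gas phase, with barriers from the separated molecules. This step's barrier is 34.7 kcal/mol at M06-2X/def2-TZVP and 35.4 kcal/mol at ωB97M-V/def2-TZVP: it moves by +0.7 kcal/mol. For that change the class's median is +1.3 kcal/mol over 92 steps computed alike; eight of ten lie between +0.9 kcal/mol and +1.6 kcal/mol; this step lies under the lower end of that span. A next step of this class computed alike: its barrier at M06-2X/def2-TZVP plus the class's median, give or take 0.4 kcal/mol, is what to expect at ωB97M-V/def2-TZVP: it held in eight of ten or more of these steps. For this step the sum is 36.0 kcal/mol and the barrier at ωB97M-V/def2-TZVP 35.4 kcal/mol: 0.6 kcal/mol apart, outside the allowance; with nothing added the two barriers lie 0.7 kcal/mol apart; this step is one of the 92 steps counted.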